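Notes to self on the allyl cyanate shift in `N#Cc1ccc(/[CH:6]=[CH:2]/[CH2:4][O:9][C:7]#[N:3])cc1`. Read the drawing before anything else. C6 carries the aryl ring, which has a cyano group para to it. C6 is double-bonded to C2, C2 is joined to the methylene carbon C4, and C4 hangs on O9 of the cyanate group, whose carbon C7 is triple-bonded to N3. The chain from N3 through C7, O9, C4 and C2 to C6 counts six atoms, and at the transition state the reacting atoms form a ring of six. N3-C6 forms and O9-C4 breaks. In the same step C2-C6 drops to a single bond, C4-C2 rises to a double bond, C7-N3 drops to a double bond and O9-C7 rises to a double bond. The product `N#Cc1ccc([C@@H:6]([N:3]=[C:7]=[O:9])[CH:2]=[CH2:4])cc1` has an isocyanate group on C6 and a terminal vinyl group beside it.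

What would one expect with no computer at hand? The forecaster reasoned that turning the cyanate into an isocyanate stabilises the heteroatom part and should drive the step. It expected a cost from the other side, since the double bond would no longer be conjugated with the aryl ring. The forecaster judged that the remote cyano group should matter little for either energy. The net change was expected to be clearly exothermic. For the barrier, the forecaster pictured a polarised transition state with positive character at C6, and it thought the aryl group would stabilise that. Bond formation at a substituted benzylic carbon was expected to cost something, which the aryl group should offset.

Now the energies, and the convention comes with them: the level is ωB97M-V/def2-TZVP//B3LYP-D3(BJ)/def2-SVP in the gas phase and the energies are given in electronic energy, unless something else is named; a barrier is counted from the reactant at its lowest located minimum. For the climb to the saddle point the calculation finds an 18.5 kcal/mol barrier in electronic energy above the reactant at its lowest located minimum at ωB97M-V/def2-TZVP//B3LYP-D3(BJ)/def2-SVP in the gas phase. On the barrier height: the blind forecast of 23.0 kcal/mol for the barrier in electronic energy above the reactant at its lowest located minimum at ωB97M-V/def2-TZVP//B3LYP-D3(BJ)/def2-SVP in the gas phase lies 4.5 kcal/mol over the calculated value. The isocyanate side of the equation comes out with a reaction energy of -24.1 kcal/mol in electronic energy between the separate, relaxed molecules of the two sides at ωB97M-V/def2-TZVP//B3LYP-D3(BJ)/def2-SVP in the gas phase. The blind forecast of -19.0 kcal/mol for the reaction energy in electronic energy between the separate, relaxed molecules of the two sides at ωB97M-V/def2-TZVP//B3LYP-D3(BJ)/def2-SVP in the gas phase lies 5.1 kcal/mol over the calculated value.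

That same saddle point can be quoted in other kinds of energy. Adding the vibrational ground level, going from electronic energy to electronic energy with zero-point energy at B3LYP-D3(BJ)/def2-SVP in the gas phase lowers the barrier, counted from the reactant at its lowest located minimum, by 1.4 kcal/mol. The enthalpy of activation is the gap in enthalpy between the transition state and the reactant, meaning electronic energy plus zero-point and thermal terms. For this system, going from electronic energy to enthalpy at B3LYP-D3(BJ)/def2-SVP in the gas phase lowers the barrier, counted from the reactant at its lowest located minimum, by 1.7 kcal/mol. Next step along, going from electronic energy to free energy (harmonic, 1 atm) at B3LYP-D3(BJ)/def2-SVP in the gas phase moves the barrier, counted from the reactant at its lowest located minimum, by 0.4 kcal/mol, which counts as about the same. With the other handling of the soft vibrations, going from electronic energy to free energy (low modes after Grimme, 1 atm) at B3LYP-D3(BJ)/def2-SVP in the gas phase moves the barrier, counted from the reactant at its lowest located minimum, by 0.8 kcal/mol, which counts as about the same. The last entry for my own reference, after the change of standard state, is an 18.2 kcal/mol barrier in free energy (harmonic, 1 M) above the reactant at its lowest located minimum at ωB97M-V/def2-TZVP//B3LYP-D3(BJ)/def2-SVP in the gas phase.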